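Take the ketone `C[C:8](=O)[CH2:4]/[C:1](C)=[CH:3]\C`. The carbonyl carbon C8 carries a methyl group and the oxygen, and its other neighbour is the methylene carbon C4. C4 is bonded to C1, an alkene carbon with a methyl group of its own. The other alkene carbon, C3, carries one hydrogen and a methyl group. So the acetyl group stands on an allylic carbon, one atom away from the alkene.

The product drawn for this step is `C[C:8](=O)[CH:3](C)[C:1](C)=[CH2:4]`. The atoms are the same on both sides and it is still a ketone, but the acetyl group now stands on C3, and C4 has turned into the methylene end of the alkene. The methyl group on C8 travels with the carbonyl carbon. C1 keeps its methyl group and stays bonded to both C3 and C4, so it is the pivot of the change. No hydrogen moves: C4 has two hydrogens on both sides and C3 has one.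

Reading the two drawings against each other gives the bookkeeping: C8-C3 forms, C4-C8 breaks, C4-C1 rises to a double bond, and C1-C3 drops to a single bond. In the calculation, the atoms C8, C4, C1 and C3 form a ring of four atoms at the transition state. The path runs in one stage.

For the energies, barriers are counted from the minimum at the reactant end of the path; unless something else is named they are given in electronic energy, in the gas phase, at B3LYP-D3(BJ)/def2-SVP. For the bonds, by bond order is meant the Wiberg bond order in the IAO basis.

C8 is the atom to watch, with its two neighbours in the shift, C3 and C4. 2% into the stretch of the path in which the bonds change, the electronic energy at B3LYP-D3(BJ)/def2-SVP in the gas phase stands at 25.1 kcal/mol above the minimum at the reactant end of the path; C8-C3 is 2.61 Å long (bond order 0.06), C4-C8 is 1.60 Å long (0.89).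

Where on the path does the transition state lie? The transition state lies at 50% of the stretch of the path in which the bonds change, and judged by how far the bond changes have come, the transition state is central.

How high does it stand? The calculation gives a barrier of 60.4 kcal/mol in electronic energy above the minimum at the reactant end of the path at B3LYP-D3(BJ)/def2-SVP in the gas phase. Beside it stands a barrier of 63.3 kcal/mol in electronic energy above the minimum at the reactant end of the path at ωB97M-V/def2-TZVP//B3LYP-D3(BJ)/def2-SVP in the gas phase.

Do C4-C8 and C8-C3 change together, or one after the other? Along the path C8-C3 lags behind C4-C8. C4-C8 is half changed at 41% of the stretch of the path in which the bonds change, and C8-C3 is half changed at 59% of that stretch.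

Look again at C8 and its two neighbours C3 and C4. 74% into the stretch of the path in which the bonds change, the electronic energy at B3LYP-D3(BJ)/def2-SVP in the gas phase stands at 47.1 kcal/mol above the minimum at the reactant end of the path; C8-C3 is 1.88 Å long (bond order 0.67), C4-C8 is 2.37 Å long (0.14). The point at 74% of that stretch is not the path's end: its energy stands 45.0 kcal/mol above the minimum at the product end of the path. The reaction itself comes out with a 2.1 kcal/mol reaction energy in electronic energy between the minima at the two ends of the path at B3LYP-D3(BJ)/def2-SVP in the gas phase.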